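Bonds to make and break, read off `CO[C:2](=O)[C@@:1]1(C)[CH:9]=[CH:5][C:3](N(C)C(C)=O)=[CH:8]1>>CO[C:2](=O)[C@@H:9]1[C:1](C)=[CH:8][C:3](N(C)C(C)=O)=[CH:5]1`: C2-C9 forms and C2-C1 breaks. The step drawn here, read from left to right, is a [1,5]-sigmatropic shift of an acyl group around a cyclopentadiene ring.

Now the atoms, spelled out for later me. The reactant `CO[C:2](=O)[C@@:1]1(C)[CH:9]=[CH:5][C:3](N(C)C(C)=O)=[CH:8]1` is a five-membered carbon ring. Going round it: C1, C9, C5, C3, C8, and back to C1. C1 is the saturated ring carbon. It holds a methyl group and the ester group, and it has no hydrogen. C2 is the carbonyl carbon of that ester, and the methoxy group sits on C2. The ring double bonds lie between C9 and C5 and between C3 and C8. C5, C8 and C9 each carry one hydrogen. C3 carries the amide nitrogen, and that nitrogen has a methyl group and an acetyl group of its own.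

The product `CO[C:2](=O)[C@H:9]1[CH:5]=[C:3](N(C)C(C)=O)[CH:8]=[C:1]1C` has the same five-membered carbon ring, with the ring atoms in the same order. The whole ester group travels as one unit, attached through C2, and nothing inside it changes as drawn. It goes from C1 to C9, the ring neighbour of C1. C9 is now the saturated ring carbon, holding the ester group and its hydrogen. C1 keeps its methyl group and becomes a double-bonded ring carbon. C1 is a stereocentre in the reactant, and C9 is a stereocentre in the product.

The double bonds of the ring shift as well. C1-C8 rises to a double bond and C5-C3 rises to a double bond, while C9-C5 drops to a single bond and C3-C8 drops to a single bond.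

What sits around the reacting atoms, as drawn: C1 bears the methyl group, C9 bears a hydrogen, and C2 links either of them to the ester oxygens. The amide-bearing C3 is bonded to C8 and C5, which are the other ring neighbours of C1 and C9 respectively.

A bond's progress is the share made of its change in Wiberg bond order from end to end of the path; the energies, electronic, in the gas phase, at B3LYP-D3(BJ)/def2-SVP, count from the minimum at the reactant end of the path. The barrier comes to 26.3 kcal/mol, the reaction energy to -4.6 kcal/mol. The saddle point in numbers: C2-C9 1.91 Å (bond order 0.42) and C2-C1 1.91 Å (bond order 0.43). 49%: so far, on the mean, the two forming and breaking bonds have come at the saddle point; over 184 steps of the class, computed alike, the median is 49%, and the middle eight tenths run from 48% to 52%: this step lies at that median. Of these steps the half with a reaction energy of -2.7 kcal/mol or under has its saddle points at a median of 49%, the other half at 50%: within a point of each other: in this class the two halves do not part; this step is of the half with the lower reaction energies. Beside two other classes computed alike, from the most downhill on, each with its median reaction energy and the median of how far the bonds have come at its saddle points: an epoxidation of an alkene by a peracid (the Prilezhaev reaction), 179 steps: -53.6 kcal/mol, 27%; a 1,3-dipolar cycloaddition of a diazo compound to a carbonyl group, 71 steps: -10.6 kcal/mol, 42%; this step's class, 184 steps: -2.7 kcal/mol, 49%. Within 3 points of the median of this step's class: there lie eight of ten or more of its steps, and so much a next step of the class has to allow for.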